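`C[C:8](C)=[CH:1]/[C:2](N)=[CH:7]\O`

Bonds that change in this step: C8-C7 forms, and that is the one new bond. C8-C1 drops to a single bond, C2-C1 rises to a double bond, and C2-C7 drops to a single bond. Nothing breaks outright.

The starting material is `C[C:8](C)=[CH:1]/[C:2](N)=[CH:7]\O`, an open chain of four reacting carbons, C8, C1, C2 and C7 in that sequence. C8 carries two methyl groups, C2 carries the amino group, C7 carries the hydroxyl group. Joining the two chain ends gives `C[C:8]1(C)[CH:1]=[C:2](N)[C@@H:7]1O`, a cyclobutene with the one remaining double bond between C1 and C2, and with C7 now a stereocentre. At the saddle point the reacting atoms form a ring of four atoms.

Note to self on how the numbers were made. The saddle point and the minima on both sides were optimised at B3LYP-D3(BJ)/def2-SVP in the gas phase. Every other level is a single point on those geometries. Convention for these notes: unless something else is named, an energy here is an electronic energy at B3LYP-D3(BJ)/def2-SVP in the gas phase, and a barrier is counted from the minimum at the reactant end of the path.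

Questions I want answered. How high is the barrier at the geometry's own level? What do the other levels give for it? What do they give for the reaction energy? And what does the dispersion term do to the barrier?

Barriers come before anything else. At the geometry's own level the ring closure has a 47.3 kcal/mol barrier in electronic energy above the minimum at the reactant end of the path at B3LYP-D3(BJ)/def2-SVP in the gas phase. With the dispersion term left out, the calculation gives a 48.1 kcal/mol barrier in electronic energy above the minimum at the reactant end of the path at B3LYP/def2-SVP//B3LYP-D3(BJ)/def2-SVP in the gas phase. The third level in the set puts on the same closure a 51.3 kcal/mol barrier in electronic energy above the minimum at the reactant end of the path at M06-2X/def2-TZVP//B3LYP-D3(BJ)/def2-SVP in the gas phase.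

Now the reaction energies, same order of levels. Going from the open chain to the cyclobutene comes with a 4.4 kcal/mol reaction energy in electronic energy between the minima at the two ends of the path at B3LYP-D3(BJ)/def2-SVP in the gas phase. Next in the set is a 4.7 kcal/mol reaction energy in electronic energy between the minima at the two ends of the path at B3LYP/def2-SVP//B3LYP-D3(BJ)/def2-SVP in the gas phase. The third entry is a 3.6 kcal/mol reaction energy in electronic energy between the minima at the two ends of the path at M06-2X/def2-TZVP//B3LYP-D3(BJ)/def2-SVP in the gas phase.

Then the shifts against the geometry's own level. On the dispersion term: at B3LYP-D3(BJ)/def2-SVP, in electronic energy, the D3(BJ) dispersion term moves the barrier, counted from the minimum at the reactant end of the path, by 0.9 kcal/mol, which counts as about the same. On the change of level: going from B3LYP-D3(BJ)/def2-SVP to M06-2X/def2-TZVP//B3LYP-D3(BJ)/def2-SVP, in electronic energy in the gas phase, raises the barrier, counted from the minimum at the reactant end of the path, by 4.1 kcal/mol.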